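`CC(=O)[N-:5]/[N+:4](C)=[N:3]/C.c1coc([C:6]#[CH:1])n1`

An acetyl group stands on N5, a methyl group on each of N4 and N3, an oxazole ring on C6 and a single hydrogen on C1 in the reaction under discussion: `CC(=O)[N-:5]/[N+:4](C)=[N:3]/C.c1coc([C:6]#[CH:1])n1>>CC(=O)[N:5]1[N:4](C)[N:3](C)[C:6](c2ncco2)=[CH:1]1`. One partner, `C/[N:3]=[N+:4](\C)[N-:5]C(C)=O`, is an open chain of three nitrogen atoms, N5, N4 and N3. As drawn, it carries a formal negative charge on N5, which is bonded to the acetyl carbon, and a formal positive charge on N4, the central atom of the chain. A double bond joins N4 to N3. The other partner, `[CH:1]#[C:6]c1ncco1`, is a terminal alkyne. Its triple bond runs from C1, which bears the hydrogen, to C6, which is attached to the ring carbon lying between the oxygen and the nitrogen of the oxazole. That ring has five atoms as drawn, and none of its bonds is among those that change.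

Which ends meet can be read from the product, `CC(=O)[N:5]1[CH:1]=[C:6](c2ncco2)[N:3](C)[N:4]1C`. There N3 is bonded to C6 and N5 to C1, so the ends of the nitrogen chain have closed onto the ends of the alkyne, and a new ring of five atoms has replaced the open chain. The nitrogen with the methyl group thus meets the carbon with the oxazole, and the nitrogen with the acetyl group meets the carbon with the hydrogen. Around the new ring the atoms run N5, N4, N3, C6, C1. The drawn product carries no formal charges: each of N5, N4 and N3 has three single bonds, and the one multiple bond of the new ring lies between C6 and C1. N3-C6 and N5-C1 are new bonds of the same step. How high is the barrier to this ring closure?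

Energies are electronic, at B3LYP-D3(BJ)/def2-SVP; the barrier is counted from the complex of the two partners; each number in a solvent rests on single points at the gas-phase geometries and is set against the gas phase; 0.5 kcal/mol or less counts as about the same. The calculation assigns this ring closure a barrier of 14.2 kcal/mol in the gas phase. In acetonitrile the conductor-like model lowers the barrier by 0.5 kcal/mol and SMD lowers it by 1.3 kcal/mol: the first counts as about the same as in the gas phase. The acetyl group stays on N5 in the product, and the methyl groups stay on N4 and N3. In toluene the conductor-like model lowers the barrier by 0.3 kcal/mol and SMD lowers it by 0.6 kcal/mol: the first counts as about the same as in the gas phase. C1 keeps its hydrogen and C6 its oxazole ring. Acetonitrile and toluene leave the barrier about where the other does, 0.2 kcal/mol apart, both in the conductor-like model. The charges are IAO charges. The labelled atoms are, as drawn, the nitrogens N5, N4 and N3 and the alkyne carbons C6 and C1; at them N3-C6 and N5-C1 form, N3-N4 drops to a single bond and C6-C1 drops to a double bond. The labelled atoms bear 0.23 e less charge, whatever its sign, at the transition state than at the reactant end of the path. In every 100 steps computed alike whose labelled atoms bear over 0.10 e less charge, signs aside, at the transition state, acetonitrile in the conductor-like model lowers the barrier in 31, raises it in 33 and leaves it about the same in 36: this step belongs to the 36 with about the same barrier; in SMD acetonitrile lowers this step's barrier.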